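`[H]/N=[C:6]1\[N:2]=[CH:7]C[C:4]1=C`

Notes to self on one ring contraction. The forecaster thought first of a carbon walking: C4 would leave C6 and attach to C7. Here is what the drawing shows. The reactant `[H]/N=[C:6]1\[N:2]=[CH:7]C[C:4]1=C` is a five-membered ring. C4 carries the exocyclic methylene group and is bonded to C6, and C6 bears the exocyclic imine nitrogen. N2 sits between C6 and C7 inside the ring, and a methylene carbon links C7 back to C4. In the product `C=[C:4]1C[CH:7]1[N:2]=[C:6]=N` the C4-C7 bond is new and closes a three-membered ring out of C4, the methylene carbon and C7. The C6-C4 bond is lost, so C6 ends up outside the ring, cumulated between N2 and the terminal nitrogen; the C7-N2 double bond drops to a single bond, and the whole chain hangs from C7. With labels the step is `[H]/N=[C:6]1\[N:2]=[CH:7]C[C:4]1=C>>C=[C:4]1C[CH:7]1[N:2]=[C:6]=N`.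

The forecaster reasoned that a shift of this kind through a single cyclic transition state should be orbitally difficult. It reasoned that the product would pay for a small ring with an exocyclic double bond and for giving up the conjugated amidine. The forecaster thought that the methylene group on C4 might give the migrating carbon some allylic support (a mistake, since C4 is vinylic, not allylic), and that the nitrogen end might draw electrons toward C6, but it judged that neither would offset the cost. A high barrier was therefore expected. The forecaster argued that a costly step should have a transition state that looks like the product. It pictured the new bond as already substantially made and the old one as well stretched but still present, since the two carbons to be joined would start close to each other across the ring.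

Now the geometry of the calculation. At the saddle point the reacting atoms C4, C6, N2 and C7 form a ring of four. For reference, the optimised structures have C4-C7 at 1.47 Å at the product end of the path and C6-C4 at 1.50 Å at the reactant end of the path. The forming bond comes first in my notes: the saddle point shows C4-C7 at 1.68 Å at the transition state. The forecast of 2.00 Å for C4-C7 came out 0.32 Å too long. The breaking bond is next, with C6-C4 at 1.90 Å. On that distance, the forecast of 2.15 Å for C6-C4 came out 0.25 Å too long.

A convention for the energies: barriers are counted from the minimum at the reactant end of the path; unless something else is named they are given in electronic energy, in the gas phase, at ωB97M-V/def2-TZVP//B3LYP-D3(BJ)/def2-SVP. Checking the functionals against each other, with the saddle point and the minima on both sides kept as optimised at B3LYP-D3(BJ)/def2-SVP, the barrier in electronic energy above the minimum at the reactant end of the path in the gas phase comes to 92.6 kcal/mol at B3LYP-D3(BJ)/def2-SVP, 89.8 kcal/mol at M06-2X/def2-TZVP and 92.8 kcal/mol at ωB97M-V/def2-TZVP. The blind forecast of 55.0 kcal/mol for the barrier in electronic energy above the minimum at the reactant end of the path at ωB97M-V/def2-TZVP//B3LYP-D3(BJ)/def2-SVP in the gas phase came out 37.8 kcal/mol too low. The step itself comes with a 37.9 kcal/mol reaction energy in electronic energy between the minima at the two ends of the path at ωB97M-V/def2-TZVP//B3LYP-D3(BJ)/def2-SVP in the gas phase.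

What remains is where the saddle point lies on the path. One more convention: the bond orders are of Wiberg's kind, in the IAO basis and the charges are IAO charges, at B3LYP-D3(BJ)/def2-SVP. For the course of the path, along the path the bonds change in one stage. The two flanking bonds of the four-atom ring show a C6-N2 bond order of 1.47 at the transition state and a C7-N2 bond order of 1.17. For the bonds that form and break, on average the two forming and breaking bonds stand at 60% of their change in bond order. As to position, the blind forecast that the transition state would be late holds: the transition state is late.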